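`c1coc([C:9]#[CH:3])c1.C[S:8][OH:4]`

The bonds to be made are C3-H4 and C9-S8, and the bond to be broken is O4-H4, in the reaction `c1coc([C:9]#[CH:3])c1.C[S:8][OH:4]>>C[S@@:8]([C:9](c1ccco1)=[CH2:3])=[O:4]`. The step drawn here, read from left to right, is a syn addition of a sulfenic acid to an alkyne over five centres, giving the vinyl sulfoxide. One partner is a terminal alkyne on a furan ring: C9 is the inner alkyne carbon, joined to the ring carbon next to the ring oxygen, and C3 is the outer alkyne carbon, carrying one hydrogen. The other partner is a sulfenic acid in which S8 carries a methyl group and O4, and O4 carries H4. H4 passes from O4 to C3, which becomes a methylene end with two hydrogens. In the product, S8 is bonded to C9, the carbon that bears the furan ring, and C9 carries no hydrogen. C3-C9 is a triple bond in the alkyne and a double bond in the product. The sulfur-oxygen link is drawn single in the acid and double in the product, where O4 carries no hydrogen. S8 in the product holds the methyl group, O4 and C9, and it is drawn with a defined configuration. No structure was relaxed in a solvent model: each such model acts on the gas-phase geometries as they are; the zero of every barrier is the separated molecules; all barriers rest on electronic energies from B3LYP-D3(BJ)/def2-SVP. This step's barrier is 4.6 kcal/mol in the gas phase and 6.7 kcal/mol in a conductor-like polarizable continuum model of toluene; the shift with the change of medium is +2.1 kcal/mol. Looking at all 338 counted steps of this class, the shifts centre on a median of +1.8 kcal/mol, with eight of ten inside +1.4 kcal/mol to +2.1 kcal/mol; this step is one of the counted; it lies at the upper edge of that span. Should a further step of the class come up, the class's rule gives that step's barrier in the conductor-like model of toluene as the one in the gas phase plus 1.8 kcal/mol, plus or minus 0.4 kcal/mol (so far does the span reach from its median); no error of a continuum model is in that margin, only the spread of the shift. Carried out on this step, the rule gives 4.6 kcal/mol plus 1.8 kcal/mol, that is 6.4 kcal/mol; computed in the conductor-like model of toluene, the barrier is 6.7 kcal/mol; the two lie 0.3 kcal/mol apart, inside the margin; had nothing been added, 2.1 kcal/mol would lie between the two.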